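Student: How does this ring come open, and how high is the climb?

Tutor: Begin with the drawing: `N[n:4]1[cH:5][cH:6][c:1]([NH2:7])[n:8][c:2]1=O>>[H]/[N:7]=[C:1](\[N:8]=[C:2]=O)[CH2:6]/[CH:5]=[N:4]/N`. The reactant holds a six-membered ring. Going round it, the atoms are N4, C5, C6, C1, N8 and C2. N4 carries an amino group, and C2 carries the carbonyl oxygen. C1 carries the amino nitrogen N7, and H7 is a hydrogen that starts on N7. C5 and C6 each carry one hydrogen. N8 sits between C1 and C2.

Now compare the two sides. N4-C2 breaks and N7-H7 breaks, while C6-H7 forms. The ring therefore opens between N4 and C2, and H7 moves from N7 to C6. C1-N7 rises to a double bond. C2-N8 rises to a double bond, and so does N4-C5. C1-N8 drops to a single bond, and C5-C6 drops to a single bond.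

The forecaster reasoned that H7 would have to pass from N7 to C6 across the single atom C1, and that this transfer would be awkward. It argued that the ring would lose its stabilisation and that N4 would be a poor leaving nitrogen. It concluded that these costs would push the barrier up. The forecaster expected a product of much higher energy, and it reasoned that the transition state would therefore be late. The forecaster pictured N4-C2 loosening first and H7 moving only then. That should give two stages through a single transition state. The forecaster reasoned that N7-H7 would change before C6-H7, since N7-H7 should weaken before C6 could bind H7.

Now the calculation. Barriers are counted from the minimum at the reactant end of the path; unless something else is named they are given in electronic energy, in the gas phase, at B3LYP-D3(BJ)/def2-SVP. The bond orders are of Wiberg's kind, in the IAO basis and the charges are IAO charges.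

Where on the path does the transition state lie? The transition state comes at 14% of the stretch of the path in which the bonds change. The climb to it comes out as a barrier of 75.9 kcal/mol in electronic energy above the minimum at the reactant end of the path at B3LYP-D3(BJ)/def2-SVP in the gas phase. Beside it stands a barrier of 78.3 kcal/mol in electronic energy above the minimum at the reactant end of the path at ωB97M-V/def2-TZVP//B3LYP-D3(BJ)/def2-SVP in the gas phase. On the height, the blind forecast of 55.0 kcal/mol for the barrier in electronic energy above the minimum at the reactant end of the path at B3LYP-D3(BJ)/def2-SVP in the gas phase came out 20.9 kcal/mol too low. The blind forecast that the transition state would be late does not hold: judged by how far the bond changes have come, the transition state is central.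

Do the bonds change together or one after the other? The forecast that N7-H7 would change before C6-H7 along the path does not hold: along the path N7-H7 and C6-H7 change together. As for the ring bond, along the path N4-C2 lags behind N7-H7, and along the path C6-H7 changes before N4-C2.

And the shape of the path as a whole? The blind forecast that the path would run in two stages holds: the path runs in two stages through a single transition state, with no minimum between them.

Look at H7, sitting between C6 and N7: at 24% of the stretch of the path in which the bonds change the electronic energy at B3LYP-D3(BJ)/def2-SVP in the gas phase is 59.4 kcal/mol above the minimum at the reactant end of the path, with C6-H7 at 1.13 Å (bond order 0.81), N7-H7 at 1.83 Å (0.06), N4-C2 at 1.57 Å (0.73). Now take N4-C2: at 98% of that stretch the energy is 34.2 kcal/mol, with C6-H7 at 1.10 Å (bond order 0.94), N7-H7 at 2.46 Å (0.00), N4-C2 at 2.17 Å (0.17). The forecast that N4-C2 would loosen first and H7 move only then does not hold. The point at 98% of that stretch is not the path's end: its energy stands 4.6 kcal/mol above the minimum at the product end of the path. The calculation gives a 29.6 kcal/mol reaction energy in electronic energy between the minima at the two ends of the path at B3LYP-D3(BJ)/def2-SVP in the gas phase.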